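How far does the barrier of this reaction between an imine and an enamine depend on the kind of calculation, and what should I allow for on the next step of its kind?

Begin with the drawn reaction and the groups on its reacting atoms: `[H]/[N:9]=[CH:3]/C=C.N[C:1](=[CH2:2])[CH3:5]>>C=C[CH:3]([NH2:9])[CH2:2][C:1](N)=[CH2:5]`. A class means here the same pattern of bonds that form, break or change their order, between the same elements; its members are steps of two public data sets, computed anew.

One molecule is an imine. N9 carries a single hydrogen and is double-bonded to C3. C3 carries a hydrogen and a vinyl group, and that vinyl group stands as drawn on both sides of the arrow. The other molecule is an enamine. C1 carries an amino group and is double-bonded to C2, a methylene end with two hydrogens. The third neighbour of C1 is C5, the carbon of a methyl group, and H5 is one of the three hydrogens on C5. The amino group on C1 therefore stands next to both carbons that take part, C2 and C5, and its own nitrogen is in none of the bonds that change.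

Now the changes. C2-C3 forms and joins the two molecules. C5-H5 breaks, and H5-N9 forms, which carries H5 from the methyl carbon of the enamine to the nitrogen of the imine. Three further bonds change their order: C1-C2 drops to a single bond, C5-C1 rises to a double bond, and C3-N9 drops to a single bond. At the saddle point the reacting atoms C1, C2, C3, N9, H5 and C5 form a ring of six atoms.

What is new in the product is an open chain: C3 now bears an amino group beside its vinyl group and is tied through C2 to C1, and C5 is now the methylene end on C1.

The geometries come from B3LYP-D3(BJ)/def2-SVP; the barriers, electronic energies in the gas phase, count from the separated molecules. From M06-2X/def2-TZVP to ωB97M-V/def2-TZVP this step's barrier goes from 26.8 kcal/mol to 28.5 kcal/mol: by +1.7 kcal/mol. That move has a median of +1.4 kcal/mol in its class (52 steps computed alike) and runs from +0.3 kcal/mol to +2.1 kcal/mol in eight of ten: this step lies inside that span. What to allow for on a next step of this class computed alike: 1.1 kcal/mol around the barrier at M06-2X/def2-TZVP with the class's median added, as in eight of ten or more of these steps. On this step itself 26.8 kcal/mol with the median added gives 28.2 kcal/mol, 0.3 kcal/mol from the 28.5 kcal/mol at ωB97M-V/def2-TZVP: within that allowance; with nothing added the two barriers lie 1.7 kcal/mol apart; this step is one of the 52 steps counted.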